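The bonds to be made and broken go by the atom labels of this reaction: `CO[C:7](=[CH2:4])/[CH:1]=[CH:9]/COC/[CH:8]=[CH:5]/C(F)(F)F>>CO[C:7]1=[CH:1][C@@H:9]2COC[C@@H:8]2[C@@H:5](C(F)(F)F)[CH2:4]1`. The step drawn here, read from left to right, is an intramolecular Diels-Alder reaction.

Two bonds form, C4-C5 and C9-C8. Four further bonds change in order. C7-C1, a single bond in the reactant, rises to a double bond. C4-C7 drops to a single bond, C1-C9 drops to a single bond, and C5-C8 drops to a single bond. Every atom of the reactant stays in the product.

The reactant is one open chain, and both reaction partners sit in it. At one end lies the diene, four carbons in a row: C4, a methylene end, is double-bonded to C7, C7 is joined to C1, and C1 is double-bonded to C9. C7 carries a methoxy group. C1 and C9 each carry one hydrogen, and C9 also carries the tether. At the other end lies the alkene C5-C8, with one hydrogen on each carbon. C5 carries the trifluoromethyl group and C8 carries the tether. The tether runs from C9 through a methylene group, an oxygen atom and another methylene group to C8, so three atoms stand between C9 and C8. The double bonds C1-C9 and C5-C8 are both drawn trans.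

The product holds two new rings that share the C9-C8 bond: a six-membered carbon ring, closed by C4-C5 and C9-C8, and a five-membered ring that contains the oxygen atom. The methoxy group stays on C7, now on the double bond to C1. C5 now bears the trifluoromethyl group and one hydrogen, and C4 is a ring methylene. C5, C8 and C9 are stereocentres, drawn with a set configuration.

Geometries from B3LYP-D3(BJ)/def2-SVP; on them electronic energies in the gas phase, barriers from the reactant at its lowest located minimum. Between M06-2X/def2-TZVP and ωB97M-V/def2-TZVP this step's barrier moves by -0.1 kcal/mol: from 28.5 kcal/mol to 28.4 kcal/mol. For that change the class's median is +0.2 kcal/mol over 329 steps computed alike; eight of ten lie between -0.2 kcal/mol and +0.7 kcal/mol; this step lies inside that span. The class's median move, +0.2 kcal/mol, is small: what counts on a next step of this class computed alike is the allowance: the barrier at M06-2X/def2-TZVP with the median added came within 0.5 kcal/mol of the barrier at ωB97M-V/def2-TZVP in eight of ten or more of these steps. Held against this step: the sum, 28.7 kcal/mol, lies 0.3 kcal/mol from the barrier at ωB97M-V/def2-TZVP, 28.4 kcal/mol: inside the allowance.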